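Look at the board with me and start with the drawing. Here are the two molecules: `COC(=O)[CH:4]=[N+:2]=[N-:6]` and `CC(C)[C:3]#[CH:1]`. What sits on the reacting atoms? In the first molecule, C4 carries the ester group and one hydrogen. C4 is bonded to N2, and N2 is bonded to the terminal nitrogen N6. In the alkyne, C3 carries the isopropyl group, while C1 carries only a hydrogen.

What can these two do with each other? C4 and N6 are the ends that bond to the alkyne carbons, and you can pair them in two ways. The first pairing is `COC(=O)[CH:4]=[N+:2]=[N-:6].CC(C)[C:3]#[CH:1]>>COC(=O)[C@@H:4]1[N:2]=[N:6][CH:1]=[C:3]1C(C)C`. Here C4-C3 forms and N6-C1 forms, and the product is `COC(=O)[C@@H]1N=NC=C1C(C)C`. This is the path we call substituted carbon at carbon. The second pairing is `COC(=O)[CH:4]=[N+:2]=[N-:6].CC(C)[C:3]#[CH:1]>>COC(=O)[C@@H:4]1[N:2]=[N:6][C:3](C(C)C)=[CH:1]1`. Here C4-C1 forms and N6-C3 forms, and the product is `COC(=O)[C@H:4]1[CH:1]=[C:3](C(C)C)[N:6]=[N:2]1`. This one we call substituted carbon at nitrogen. Each product holds a ring of five atoms: C4, N2, N6 and the two alkyne carbons.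

Which pairing should have the lower barrier? The forecaster reasoned that C1 would accept electron density from C4 best, and it thought that the isopropyl group would push density onto C3, but this polarity is probably mistaken, as an alkyl group usually pushes an alkyne's π density towards the far carbon, here C1. The forecaster pictured the isopropyl group close to the ester group over the forming C4-C3 bond. In the rival pairing, the isopropyl group would sit beside N6, and the ester group would lie next to the hydrogen on C1. The forecaster expected that the substituted carbon at nitrogen path would have the lower barrier.

Unless something else is named, an energy here is an electronic energy at ωB97M-V/def2-TZVP on geometries from B3LYP-D3(BJ)/def2-SVP in the gas phase and a barrier is counted from the separated molecules. The blind forecast that the substituted carbon at nitrogen path would have the lower barrier does not hold: the barrier in electronic energy above the separated molecules at ωB97M-V/def2-TZVP//B3LYP-D3(BJ)/def2-SVP in the gas phase on the substituted carbon at carbon path, 20.0 kcal/mol, and that on the substituted carbon at nitrogen path, 19.1 kcal/mol, are about the same.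

What do the two saddle points look like? In both, the reacting atoms form a ring of five atoms, and the non-reacting carbonyl group on C4 is s-trans. One optimised structure has lengths of 2.28 Å for C4-C3 and 2.19 Å for N6-C1 at the transition state of the substituted carbon at carbon path. The other has lengths of 2.21 Å for C4-C1 and 2.28 Å for N6-C3 at the transition state of the substituted carbon at nitrogen path.

How far apart do the two barriers stand? Set side by side, the barrier in electronic energy above the separated molecules at ωB97M-V/def2-TZVP//B3LYP-D3(BJ)/def2-SVP in the gas phase of the substituted carbon at nitrogen path and that of the substituted carbon at carbon path lie 0.9 kcal/mol apart, which counts as about the same. The substituted carbon at nitrogen path and the substituted carbon at carbon path lie too close to name a winner.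

Now turn to bonding and charge at the two saddle points, and fix your terms: the charges are IAO charges and the bond orders are of Wiberg's kind, in the IAO basis, at B3LYP-D3(BJ)/def2-SVP. How far has the reaction come at the top of each path? The transition state is early in both paths. And how do the two new bonds compare on the path that joins C4 to C3? C4-C3 and N6-C1 are about equally far along at the transition state of the substituted carbon at carbon path.

What about C4, the carbon with the ester group? The charge on C4 at the transition state of the substituted carbon at carbon path, -0.18 e, and that at the transition state of the substituted carbon at nitrogen path, -0.17 e, are about the same. Look next at the alkyne carbons. One saddle point shows a charge of -0.25 e on C1 at the transition state of the substituted carbon at carbon path and a charge of -0.04 e on C3. The other shows a charge of -0.25 e on C1 at the transition state of the substituted carbon at nitrogen path and a charge of -0.05 e on C3. At the nitrogen end, the calculation has a charge of -0.05 e on N6 at the transition state of the substituted carbon at carbon path, and its rival shows a charge of -0.07 e on N6 at the transition state of the substituted carbon at nitrogen path.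

What about the far end of each path, the two products? The reaction energy in electronic energy between the separate, relaxed molecules of the two sides at ωB97M-V/def2-TZVP//B3LYP-D3(BJ)/def2-SVP in the gas phase on the substituted carbon at carbon path, -48.1 kcal/mol, and that on the substituted carbon at nitrogen path, -49.0 kcal/mol, are about the same. Finally, how do the two barriers read at the level that supplied the geometries? The barrier in electronic energy above the separated molecules at B3LYP-D3(BJ)/def2-SVP in the gas phase on the substituted carbon at carbon path, 15.4 kcal/mol, and that on the substituted carbon at nitrogen path, 15.3 kcal/mol, are about the same.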